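Look at what sits on the reacting atoms of `CO[B:1](OC)[CH2:5]/[CH:6]=[CH:4]/Cl.FC[CH:9]=[O:7]>>CO[B:1](OC)[O:7][C@@H:9](CF)[C@@H:4](Cl)[CH:6]=[CH2:5]`: you find two methoxy groups on B1, a chlorine on C4 and a fluoromethyl group on C9. The step drawn here, read from left to right, is an allylboration of an aldehyde.

What are the molecules? On the left, `CO[B:1]([CH2:5]/[CH:6]=[CH:4]/Cl)OC` is a boronic ester: B1 carries a three-carbon chain through C5, and the double bond of that chain, between C6 and C4, is drawn with C5 and the chlorine trans to each other. Its partner, `[O:7]=[CH:9]CF`, is fluoroacetaldehyde, with O7 double-bonded to C9. On the right stands a single molecule, `C=C[C@H](Cl)[C@H](CF)OB(OC)OC`, a borate ester.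

Which bonds are new on the product side? There are two: C4-C9 forms between the end of the chain and the aldehyde carbon, and B1-O7 forms between boron and the aldehyde oxygen. Which bond is gone? C5-B1 breaks, and the chain is cut loose from boron at C5. And the bonds in between? C4-C6 drops to a single bond, C6-C5 rises to a double bond, and O7-C9 drops to a single bond. You can also read off two stereocentres in the product, C4 and C9, each drawn with a definite configuration.

Energies, geometries and harmonic frequencies alike come from B3LYP-D3(BJ)/def2-SVP, gas phase; the two reaction energies told here are taken between the separate, relaxed molecules of the two sides, as the product side's energy less the reactant side's; in this class two molecules become one; 298.15 K, every species an ideal gas at 1 atm. The electronic reaction energy of this step, -49.4 kcal/mol, becomes -31.9 kcal/mol in free energy: the correction amounts to +17.5 kcal/mol. By itself the entropy term is +14.0 kcal/mol: of two molecules' translation and rotation only one molecule's is left in the product; zero-point energy and thermal enthalpy make up the other +3.5 kcal/mol of the correction. Whatever the class, over 22,021 computed steps in which two molecules become one, the largest with 28 non-hydrogen atoms, the correction has a median of +18.1 kcal/mol, and four in five lie between +16.1 kcal/mol and +19.7 kcal/mol; for a similar step of a class not counted here: add 18.1 kcal/mol to its electronic reaction energy; margin 2.0 kcal/mol. The margin is too narrow for some kinds of joining, though, whose correction is only about 15 kcal/mol. +16.9 kcal/mol is the median correction of 98 counted steps of this one class; four in five of them lie from +15.9 kcal/mol to +18.5 kcal/mol; the step told here stands inside that range. The reaction energy in free energy of a further step of this class is estimated by its electronic reaction energy plus 16.9 kcal/mol, the margin being 1.6 kcal/mol, as far as that range reaches from the median; a margin here is on the correction alone, not on the reaction energy's own accuracy. On this step the coarser rule gives -31.3 kcal/mol against -31.9 kcal/mol computed: 0.6 kcal/mol apart, inside the coarser rule's margin of 2.0 kcal/mol. The class's rule, worked likewise: -49.4 kcal/mol plus 16.9 kcal/mol gives -32.5 kcal/mol, 0.6 kcal/mol from the computed -31.9 kcal/mol, inside the class's margin of 1.6 kcal/mol; of the two rules neither lands nearer.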